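How high is the barrier when these two molecules react, and what does the transition state look like?

The forecaster reasoned that the chain of three nitrogens would have to bend to reach the double bond in `COC[N:6]=[N+:9]=[N-:1].C/[CH:7]=[CH:8]/[N+](=O)[O-]>>COC[N:6]1[N:9]=[N:1][C@@H:8]([N+](=O)[O-])[C@@H:7]1C`. As drawn, from left to right, this step is a 1,3-dipolar cycloaddition of an azide to an alkene. Partner A is `COC[N:6]=[N+:9]=[N-:1]`, which bears N1, N6 and N9, and partner B is `C/[CH:7]=[CH:8]/[N+](=O)[O-]`, which bears C7 and C8. Read the drawing slowly with me. Partner A carries a methoxymethyl group on N6, and N1 stands at the free end of the nitrogen chain. Partner B carries a methyl group on C7 and a nitro group on C8. Two bonds must form, N6-C7 and N1-C8, and C7-C8 and N6-N9 each drop to a single bond in the ring.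

The forecaster mistook N1 for the nucleophilic end of the chain and N6 for the electrophilic end, though in an azide the substituted nitrogen is the nucleophilic end and the terminal nitrogen the electrophilic one. It expected the nitro group to polarise the double bond and, mistakenly, to make C8 the electrophilic carbon, though a nitro group gives that role to the far carbon, C7. The forecaster argued that the supposed match of N1 with C8 would make the climb easier than for a plain alkene. It reasoned that the bending of partner A would keep the step demanding all the same. From these two thoughts a definite barrier was expected, counted from the complex of the two partners. The forecaster expected the polarisation to pull the two new bonds apart in length. It expected N1-C8 to be the tighter contact at the transition state. N6-C7 should stay the stretched one, and the methyl group on C7 should hold that bond back. The forecaster concluded that the transition state would be central, since N1-C8 should have made considerable progress.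

Now let us go through what the calculation gives, one item at a time, beginning with the overall form of the path. The path has a single stage. The natural thing to ask of its transition state is how far apart the reacting atoms still stand. The optimised structure has an N6-C7 distance of 2.03 Å at the transition state. The forecast of 2.45 Å for N6-C7 proved 0.42 Å too long. Across the other new bond the saddle point shows an N1-C8 distance of 2.23 Å. The forecast of 2.05 Å for N1-C8 proved 0.18 Å too short. For scale, the finished ring in `COC[N:6]1[N:9]=[N:1][C@@H:8]([N+](=O)[O-])[C@@H:7]1C` has an N6-C7 distance of 1.47 Å at the product end of the path and an N1-C8 distance of 1.48 Å.

Distances are one gauge of progress, and bond orders give us another. Throughout, by bond order is meant the Wiberg bond order in the IAO basis, by charge the IAO charge, at B3LYP-D3(BJ)/def2-SVP. The two forming bonds stand at a bond order of 0.39 for N6-C7 at the transition state and a bond order of 0.31 for N1-C8. The bonds present from the start answer with a bond order of 1.45 for C7-C8 and a bond order of 2.15 for N9-N1. Put on a common scale, N6-C7 has covered 41% of the way to its product bond order, and N1-C8 has covered 31% of the way to its product bond order. The two forming bonds have made 36% of their change in bond order on average. The blind forecast that the transition state would be central does not hold: the transition state is early.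

With the geometry in hand, we can turn to the energies, and one convention covers them. The setting, unless another is named: electronic energy, ωB97M-V/def2-TZVP//B3LYP-D3(BJ)/def2-SVP, the gas phase, with a barrier measured from the complex of the two partners. Start with the two partners before they touch, and pair the orbitals of each with those of the other: the gap from the HOMO of partner A to the LUMO of partner B at B3LYP-D3(BJ)/def2-SVP, 4.9 eV, is smaller than the gap from the HOMO of partner B to the LUMO of partner A at B3LYP-D3(BJ)/def2-SVP, 7.1 eV. At the saddle point, partner A has given up 0.06 e of charge at the transition state, and partner B has taken up 0.06 e of charge at the transition state.

Bending both molecules into their saddle-point shapes has a price. The electronic distortion energy of partner B at B3LYP-D3(BJ)/def2-SVP in the gas phase, 9.6 kcal/mol, is smaller than that of partner A, 19.6 kcal/mol. Against that cost stands an electronic interaction energy of -19.8 kcal/mol between the two distorted partners at the transition state at B3LYP-D3(BJ)/def2-SVP in the gas phase. In the calculation's account, the 19.6 kcal/mol of electronic energy to distort partner A, the 9.6 kcal/mol of electronic energy to distort partner B and the electronic interaction energy of -19.8 kcal/mol between them add up to the barrier of 9.4 kcal/mol in electronic energy above the separated molecules at B3LYP-D3(BJ)/def2-SVP in the gas phase. The complex as starting point brings a 16.6 kcal/mol barrier at B3LYP-D3(BJ)/def2-SVP in the gas phase, in electronic energy, above the complex of the two partners. Keep basis-set superposition in mind: with a double-zeta basis, partners that sit close use each other's basis functions, so the complex and the saddle point both come out a few kcal/mol too low relative to the separated molecules.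

Does a surrounding medium touch the barrier? Going from the gas phase to the SMD (solvation model based on density) continuum model of acetonitrile at B3LYP-D3(BJ)/def2-SVP, in electronic energy, moves the barrier, counted from the separated molecules, by 0.2 kcal/mol: the two values count as about the same.

The far end of the path, the closed ring, comes with a -23.0 kcal/mol reaction energy at ωB97M-V/def2-TZVP//B3LYP-D3(BJ)/def2-SVP in the gas phase, in electronic energy, between the minima at the two ends of the path.

That leaves the number you asked for. The calculation arrives at a 20.7 kcal/mol barrier at ωB97M-V/def2-TZVP//B3LYP-D3(BJ)/def2-SVP in the gas phase, in electronic energy, above the complex of the two partners. The blind forecast of 21.0 kcal/mol for the barrier in electronic energy above the complex of the two partners at ωB97M-V/def2-TZVP//B3LYP-D3(BJ)/def2-SVP in the gas phase proved 0.3 kcal/mol too high, which counts as a hit.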